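`Fc1ccc([C:5]#[N+:8][CH2-:6])cc1.C[C:2]#[C:7]c1ccco1`

Two bonds have to be made, C5-C2 and C6-C7, in the reaction `Fc1ccc([C:5]#[N+:8][CH2-:6])cc1.C[C:2]#[C:7]c1ccco1>>C[C:2]1=[C:7](c2ccco2)[CH2:6][N:8]=[C:5]1c1ccc(F)cc1`. As drawn, from left to right, this step is a 1,3-dipolar cycloaddition of a nitrile ylide to an alkyne.

One reactant, `Fc1ccc([C:5]#[N+:8][CH2-:6])cc1`, has three atoms in its reacting chain: C5, N8 and C6. C5 is triply bonded to N8 and carries a para-fluorophenyl ring. N8 stands in the middle of the chain and bears the formal plus charge. C6 is a methylene end with the formal minus charge, and beyond N8 it carries two hydrogens.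

The other reactant, `C[C:2]#[C:7]c1ccco1`, is an alkyne with a substituent on each end of its triple bond, C2-C7. C2 carries a methyl group. C7 carries a furan ring, a five-membered ring with one oxygen, attached through the carbon next to that oxygen. Neither alkyne carbon bears a hydrogen.

The drawing also fixes which ends meet. C5, the carbon with the fluorophenyl ring, bonds to C2, the carbon with the methyl group. C6, the methylene end, bonds to C7, the carbon with the furan ring. Neither the fluorophenyl ring nor the furan ring changes a bond as drawn.

What is new in the product, `C[C:2]1=[C:7](c2ccco2)[CH2:6][N:8]=[C:5]1c1ccc(F)cc1`, is a five-membered ring made of C2, C7, C6, N8 and C5, with nitrogen as its one heteroatom. C2-C7 is a double bond there, N8 is doubly bonded to C5, and the formal charges are gone.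

Gas phase, electronic energies, barriers from the separated molecules; the geometries come from B3LYP-D3(BJ)/def2-SVP. This step's barrier reads 5.5 kcal/mol at B3LYP-D3(BJ)/def2-SVP and 7.8 kcal/mol at B3LYP-D3(BJ)/def2-TZVP, a move by +2.3 kcal/mol. The class's own record, 50 steps computed alike: a median move of +1.6 kcal/mol, eight of ten from +1.3 kcal/mol to +2.2 kcal/mol: this step lies over the upper end of that span. The barrier at B3LYP-D3(BJ)/def2-SVP with the class's median added came within 0.6 kcal/mol of the barrier at B3LYP-D3(BJ)/def2-TZVP in eight of ten or more of these steps: allow for as much on a next step of the class. On this step itself 5.5 kcal/mol with the median added gives 7.1 kcal/mol, 0.7 kcal/mol from the 7.8 kcal/mol at B3LYP-D3(BJ)/def2-TZVP: outside that allowance; with nothing added the two barriers lie 2.3 kcal/mol apart; this step is itself among the 50 steps counted.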